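A: The forecaster thought of a furan ring held inside a bicyclic frame.

B: Show me the step as drawn.

A: It runs `N#C[C:9]1=[C:1](c2ccc([N+](=O)[O-])cc2)[C@H:2]2O[C@@H:8]1[CH:5]=[CH:6]2>>N#C[C:9]#[C:1]c1ccc([N+](=O)[O-])cc1.o1[cH:2][cH:6][cH:5][cH:8]1`. As drawn, from left to right, this step is a retro-Diels-Alder loss of an alkyne from a 7-oxanorbornadiene to a furan.

B: Which bonds go, and what is left?

A: C2-C1 and C8-C9 break. The ring oxygen bridges C2 and C8, and C5 and C6 are joined by a double bond. The atoms C2, C6, C5, C8 and that oxygen end up as the furan. C9 carries the cyano group, C1 carries the nitrophenyl ring, and the two end up joined by a triple bond.

B: What did the forecaster make of those two groups?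

A: The forecaster reasoned that the cyano group would make C1 the most electrophilic carbon of the alkyne. For the addition in the opposite direction, the bond to C1 should form first. So C2-C1 should break last and stay shorter at the transition state, while C8-C9 should run ahead and be longer. The forecaster expected a moderate gap between the two, and it thought the oxygen bridge would enforce symmetry on the furan side.

B: And the height of the climb?

A: The forecaster argued that the cyano and nitro groups would leave the adduct less firmly bound. It also judged that the alkyne would be a poor partner for the furan, and it expected an easy climb.

B: What look did it give the transition state?

A: The forecaster reasoned that the furan would take over after a middling stretch of both bonds. So the transition state should be central.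

B: Now the calculation. Begin with the geometry.

A: The transition state carries a single imaginary frequency of 446i cm-1. C2-C1 makes up 58% of the stretching of the two breaking bonds in the imaginary mode, and C8-C9 makes up 42% of the stretching of the two breaking bonds in the imaginary mode.

B: Take C2-C1.

A: The calculation starts from C2-C1 at 1.56 Å at the reactant end of the path and reaches C2-C1 at 2.08 Å at the transition state. The forecast of 2.12 Å for C2-C1 is 0.04 Å longer than the calculated value and counts as a hit.

B: And C8-C9?

A: Here the path runs from C8-C9 at 1.56 Å at the reactant end of the path to C8-C9 at 2.22 Å at the transition state. The forecast of 2.26 Å for C8-C9 is 0.04 Å longer than the calculated value and counts as a hit. Side by side, C8-C9 at the transition state, 2.22 Å, is longer than C2-C1, 2.08 Å.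

B: Lengths aside, what about the bonding?

A: The bond orders are of Wiberg's kind, in the IAO basis and the charges are IAO charges, at B3LYP-D3(BJ)/def2-SVP. The two breaking bonds show a C2-C1 bond order of 0.42 at the transition state and a C8-C9 bond order of 0.34. The furan ring carries a C2-C6 bond order of 1.28, a C5-C8 bond order of 1.31 and a C6-C5 bond order of 1.56. Between the alkyne carbons stands a C9-C1 bond order of 2.16.

B: How far has each breaking bond come?

A: C2-C1 has made 55% of its change in bond order, and C8-C9 has made 64% of its change in bond order. The two breaking bonds have made 60% of their change in bond order on average. The step has a synchronicity of 0.93 at the transition state.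

B: Where does that leave the transition state?

A: The blind forecast that the transition state would be central holds: the transition state is central. Along the path the bonds change in one stage.

B: Now the energies.

A: Energies are given in electronic energy at ωB97M-V/def2-TZVP//B3LYP-D3(BJ)/def2-SVP in the gas phase, unless something else is named, and a barrier is counted from the minimum at the reactant end of the path. For the step as a whole the calculation has a reaction energy of 13.7 kcal/mol in electronic energy between the minima at the two ends of the path at ωB97M-V/def2-TZVP//B3LYP-D3(BJ)/def2-SVP in the gas phase.

B: And the climb?

A: The transition state stands at a barrier of 40.0 kcal/mol in electronic energy above the minimum at the reactant end of the path at ωB97M-V/def2-TZVP//B3LYP-D3(BJ)/def2-SVP in the gas phase. The blind forecast of 26.0 kcal/mol for the barrier in electronic energy above the minimum at the reactant end of the path at ωB97M-V/def2-TZVP//B3LYP-D3(BJ)/def2-SVP in the gas phase lies 14.0 kcal/mol under the calculated value.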